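On the left of `COc1ccc([C:9]#[N+:1][O-:8])cc1.C[C:7]#[C:5]Br>>COc1ccc(-[c:9]2[n:1][o:8][c:5](Br)[c:7]2C)cc1`, C9 carries the methoxyphenyl group and is triply bonded to N1, which carries O8, with a positive formal charge on N1 and a negative one on O8. In the other molecule, C7 carries a methyl group, C5 carries a bromine atom, and a triple bond joins the two. The step drawn here, read from left to right, is a 1,3-dipolar cycloaddition of a nitrile oxide to an alkyne. C9-C7 and O8-C5 are the two bonds that form. At the transition state the reacting atoms C9, N1, O8, C5 and C7 form a ring of five atoms.

From the structures one would expect the methoxyphenyl group to stabilise the nitrile oxide by conjugation and so raise the barrier a little. The methyl group on C7 should work against the rate at the site where the carbon-carbon bond forms. The forecaster reasoned that the alkyne would react less readily than an alkene because its stiff linear framework would have to bend. The forecaster concluded that the reaction energy should be strongly negative. It reasoned that two pi bonds would be traded for two sigma bonds. The high-energy dipole would be consumed and an aromatic ring would be created.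

Energies are given in electronic energy at ωB97M-V/def2-TZVP//B3LYP-D3(BJ)/def2-SVP in the gas phase and a barrier is counted from the separated molecules, unless something else is named. For the climb to the saddle point, the calculation arrives at a 17.4 kcal/mol barrier above the separated molecules, in electronic energy at ωB97M-V/def2-TZVP//B3LYP-D3(BJ)/def2-SVP in the gas phase. The blind forecast of 14.0 kcal/mol for the barrier in electronic energy above the separated molecules at ωB97M-V/def2-TZVP//B3LYP-D3(BJ)/def2-SVP in the gas phase came out 3.4 kcal/mol too low.

Next comes the level of theory, and one set of structures, the saddle point and the minima on both sides as optimised at B3LYP-D3(BJ)/def2-SVP, gives a barrier in electronic energy above the separated molecules in the gas phase of 14.0 kcal/mol at B3LYP-D3(BJ)/def2-SVP, 19.4 kcal/mol at B3LYP/6-31G(d), 16.0 kcal/mol at B3LYP-D3(BJ)/def2-TZVP, 17.5 kcal/mol at M06-2X/6-31G(d) and 17.4 kcal/mol at ωB97M-V/def2-TZVP. Three shifts go with these values. In electronic energy in the gas phase, the change from B3LYP-D3(BJ)/def2-SVP to B3LYP-D3(BJ)/def2-TZVP//B3LYP-D3(BJ)/def2-SVP raises the barrier, counted from the separated molecules, by 2.0 kcal/mol. Then, in electronic energy in the gas phase, the change from B3LYP-D3(BJ)/def2-SVP to M06-2X/6-31G(d)//B3LYP-D3(BJ)/def2-SVP raises the barrier, counted from the separated molecules, by 3.5 kcal/mol. Lastly, in electronic energy in the gas phase, the change from B3LYP-D3(BJ)/def2-SVP to B3LYP/6-31G(d)//B3LYP-D3(BJ)/def2-SVP raises the barrier, counted from the separated molecules, by 5.4 kcal/mol.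

The step leads to the five-membered ring of `COc1ccc(-c2noc(Br)c2C)cc1`. The path has a reaction energy that comes to -79.8 kcal/mol between the minima at the two ends of the path, in electronic energy at ωB97M-V/def2-TZVP//B3LYP-D3(BJ)/def2-SVP in the gas phase. It also has a reaction energy that comes to -73.9 kcal/mol between the minima at the two ends of the path, in electronic energy at B3LYP-D3(BJ)/def2-SVP in the gas phase. The step shows a reaction energy that comes to -84.4 kcal/mol between the separate, relaxed molecules of the two sides, in electronic energy at ωB97M-V/def2-TZVP//B3LYP-D3(BJ)/def2-SVP in the gas phase. The blind forecast of -65.0 kcal/mol for the reaction energy in electronic energy between the separate, relaxed molecules of the two sides at ωB97M-V/def2-TZVP//B3LYP-D3(BJ)/def2-SVP in the gas phase came out 19.4 kcal/mol too high.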